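`C[C:7](=[CH2:5])[CH2:6][S@:3](C)=[N:1]S(=O)(=O)c1ccncc1`

The reacting atoms of this sulfur compound form an open chain of five: C5, C7, C6, S3 and N1. S3 carries a methyl group and the methylene carbon C6, and it is double bonded to N1. N1 bears a sulfonyl group, which stands on a pyridine ring. C6 is bonded to C7, and C7 carries a methyl group of its own and a double bond to the terminal methylene C5. The reaction as drawn is `C[C:7](=[CH2:5])[CH2:6][S@:3](C)=[N:1]S(=O)(=O)c1ccncc1>>C[C:7]([CH2:5][N:1](S(=O)(=O)c1ccncc1)[S:3]C)=[CH2:6]`. The step drawn here, read from left to right, is a [2,3] rearrangement of an allyl sulfilimine to an N-allyl sulfenamide.

Reading the two sides against each other, C5-N1 forms and C6-S3 breaks. C5-C7 drops to a single bond, and C7-C6 rises to a double bond. S3 ends up with its methyl group and a single bond to N1, and N1 then also holds C5 and the sulfonyl group.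

The forecaster reasoned that the shift would be concerted, with a single transition state and no intermediate, so the path would run in one stage. The forecaster argued that a strong carbon-nitrogen bond would replace a weak carbon-sulfur bond, and that the charge-separated ylide would relax to a neutral sulfenamide. It concluded that the step should be clearly exothermic. An exothermic concerted step should have its transition state shifted toward the reactant side, so the forecaster judged it to be early. The forecaster thought that the long, soft sulfur bond would stretch readily, and it expected the C5-N1 contact to stay long until the allyl fragment had loosened. The forecaster concluded that C6-S3 would change before C5-N1. The forecaster also guessed a value for the barrier.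

Now the path itself. What follows is electronic energy at B3LYP-D3(BJ)/def2-SVP in the gas phase, with each barrier counted from the minimum at the reactant end of the path, wherever nothing else is named. Bond orders are Wiberg bond orders in the IAO basis.

In how many stages do the bonds change? The blind forecast that the path would run in one stage holds: along the path the bonds change in one stage.

Where does the transition state lie? 45% of the stretch of the path in which the bonds change lies before the transition state. The blind forecast that the transition state would be early does not hold: early or late is judged here by the bond orders: on average the two forming and breaking bonds have come 40% of their way at the transition state (early under 40%, late over 60%), which makes it central; the place on the way, in per cent of the stretch, is a second measure.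

How high does the transition state stand? The climb comes out as a barrier of 20.4 kcal/mol above the minimum at the reactant end of the path, in electronic energy at ωB97M-V/def2-TZVP//B3LYP-D3(BJ)/def2-SVP in the gas phase. On the path's own energies, the calculation has a barrier of 10.1 kcal/mol above the minimum at the reactant end of the path, in electronic energy at B3LYP-D3(BJ)/def2-SVP in the gas phase. The blind forecast of 21.0 kcal/mol for the barrier in electronic energy above the minimum at the reactant end of the path at B3LYP-D3(BJ)/def2-SVP in the gas phase turned out 10.9 kcal/mol too high.

Do the two bonds change together or one after the other? The blind forecast that C6-S3 would change before C5-N1 along the path holds: along the path C6-S3 changes before C5-N1. At the transition state, C6-S3 is further along than C5-N1. C6-S3 has made half of its change by 40% of the stretch of the path in which the bonds change, and C5-N1 has made half of its change by 65% of that stretch.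

For the atoms C5, N1, C6 and S3, at 51% of the stretch of the path in which the bonds change, the electronic energy at B3LYP-D3(BJ)/def2-SVP in the gas phase is 9.9 kcal/mol above the minimum at the reactant end of the path, with C5-N1 at 2.30 Å (bond order 0.32), C6-S3 at 2.48 Å (0.32). Then, at C5-N1 and C6-S3, at 99% of that stretch the energy is -7.7 kcal/mol, with C5-N1 at 1.57 Å (bond order 0.90), C6-S3 at 2.86 Å (0.03). The point at 99% of that stretch is not the path's end: its energy stands 18.5 kcal/mol above the minimum at the product end of the path. The calculation gives a reaction energy of -26.2 kcal/mol between the minima at the two ends of the path, in electronic energy at B3LYP-D3(BJ)/def2-SVP in the gas phase. A basis as small as def2-SVP describes oxidised sulfur poorly. This step's reaction energy is better taken from ωB97M-V/def2-TZVP, which on the same geometries gives -17.7 kcal/mol.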